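Where on its path does the saddle point of this ester's elimination lie, and does the step go with the others of its class?

Begin with the groups that the drawing shows: `C=C[CH2:8][CH2:3][O:2][C:6](C(F)(F)F)=[O:1]>>C=C[CH:8]=[CH2:3].FC(F)(F)[C:6](=[O:2])[OH:1]`. On the left stands one molecule, the trifluoroacetate ester `C=C[CH2:8][CH2:3][O:2][C:6](=[O:1])C(F)(F)F`. On the right stand two, butadiene, `C=C[CH:8]=[CH2:3]`, and trifluoroacetic acid, `[O:2]=[C:6]([OH:1])C(F)(F)F`. Now walk along the ester from its alkene end. A vinyl group sits on C8, and C8 is a methylene carbon, with one of its two hydrogens named H8. C8 is joined to C3, a second methylene carbon, and C3 carries O2, the oxygen that links the chain to the acyl part of the ester. O2 is joined to C6, the carbonyl carbon. C6 holds O1 by a double bond and bears the trifluoromethyl group. The vinyl group therefore stands on the carbon that gives up its hydrogen, and the trifluoromethyl group stands on the carbon between the two oxygens.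

As drawn, from left to right, this step is an ester pyrolysis (syn elimination of an acid from a carboxylic or carbonic ester).

Now the bonds, one at a time, going through the atoms that carry a label. The bond H8-C8 breaks, and the bond C3-O2 breaks. Those are the two bonds that are lost outright. One bond forms, H8-O1, and it gives the acid its hydroxyl group. Between the two methylene carbons, C8-C3 rises to a double bond. In butadiene that double bond stands right beside the double bond of the vinyl group, which itself appears unchanged on both sides of the arrow. In the acyl part, O2-C6 rises to a double bond and C6-O1 drops to a single bond. The two oxygens thus trade places: in the ester O1 is the carbonyl oxygen and O2 is the one joined to the chain, whereas in the acid O2 is the carbonyl oxygen and O1 carries the former H8. The trifluoromethyl group stays on C6 from ester to acid. At the saddle point the reacting atoms form a ring of six atoms, which runs H8, C8, C3, O2, C6, O1 and back to H8.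

Counted from the minimum at the reactant end of the path, the energies are electronic, at B3LYP-D3(BJ)/def2-SVP in the gas phase; how far a bond has come is measured by the share made of its change in Wiberg bond order from end to end of the path. 44.7 kcal/mol is the barrier, +7.5 kcal/mol the reaction energy. The saddle point in numbers: H8-O1 1.34 Å (bond order 0.33), H8-C8 1.30 Å (bond order 0.47) and C3-O2 1.99 Å (bond order 0.37). On the mean the three forming and breaking bonds have come 51% of their way at the saddle point; the 208 steps of its class computed alike show a median of 53%, eight of ten between 50% and 55%: this step lies at the lower edge of that span, within a point of its end. Cut in two at their median reaction energy, +8.8 kcal/mol, these steps stand so: the less uphill half has its saddle points at a median of 52%, the other half at 53%: within a point of each other: in this class the two halves do not part; this step is of the less uphill half. Three classes, computed alike and ordered by their median reaction energies, each with that median and, behind it, the median of how far the bonds have come at its saddle points: a loss of carbon dioxide from a dioxazolone to an isocyanate (the Lossen type), 239 steps: -46.1 kcal/mol, 45%; a 1,3-dipolar cycloaddition of an azide to an alkene, 470 steps: -20.4 kcal/mol, 35%; this step's class, 208 steps: +8.8 kcal/mol, 53%. In this step's class the bonds have come within 3 points of the class's median in eight of ten or more of the steps: so much to allow for on a next step of the class.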